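Look at the two molecules on the board: `CCC[C:10](=[C:1]=[O:4])[C:5](C)=[O:3]` and `CO[C:8]#[CH:2]`. Both paths start from this same pair, and they differ in one thing: which end of the triple bond goes where. In the molecule with the ketene, C1 is double-bonded to O4 and to C10, and C10 also carries the propyl group and an acyl group, whose oxygen is O3. In its partner, the triple bond joins C8, which bears the methoxy group, to C2, which bears a hydrogen. Now ask what the ketene molecule offers. It has two reacting sites, C1 and O3, and each takes one carbon of the triple bond. How many pairings does that allow? Two.

Here is the substituted carbon at acyl oxygen path, as drawn: `CCC[C:10](=[C:1]=[O:4])[C:5](C)=[O:3].CO[C:8]#[CH:2]>>CCC[c:10]1[c:1](=[O:4])[cH:2][c:8](OC)[o:3][c:5]1C`. O3-C8 forms, C1-C2 forms, and you arrive at `CCCc1c(C)oc(OC)cc1=O`. And here is the substituted carbon at ketene carbon path: `CCC[C:10](=[C:1]=[O:4])[C:5](C)=[O:3].CO[C:8]#[CH:2]>>CCC[c:10]1[c:1](=[O:4])[c:8](OC)[cH:2][o:3][c:5]1C`. Now O3-C2 forms, C1-C8 forms, and you arrive at `CCCc1c(C)occ(OC)c1=O`.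

Each product holds a six-membered ring with one oxygen in it. Check the drawings and you can tell the two apart at once. In `CCC[c:10]1[c:5](C)[o:3][c:8](OC)[cH:2][c:1]1=[O:4]` the methoxy group stands on the ring carbon beside the ring oxygen. In `CCC[c:10]1[c:5](C)[o:3][cH:2][c:8](OC)[c:1]1=[O:4]` it stands beside the ring carbonyl, and the carbon next to the ring oxygen carries a hydrogen. The rest of the rearrangement is shared. On either path, C5-C10 rises to a double bond, C2-C8 drops to a double bond, O3-C5 drops to a single bond and C10-C1 drops to a single bond. The propyl group on C10 and the methyl group on C5 come along unchanged.

What is open, then? How far has each new bond come at each transition state? How high is each barrier? Your measure of progress is the bond order, and the bond orders are of Wiberg's kind, in the IAO basis, at B3LYP-D3(BJ)/def2-SVP.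

Start with the pairing that puts the methoxy-bearing carbon on oxygen. At its saddle point, O3-C8 has covered 3% of the way to its product bond order at the transition state of the substituted carbon at acyl oxygen path, and C1-C2 has covered 28% of the way to its product bond order. Now swap the ends of the triple bond. Here, O3-C2 has covered 20% of the way to its product bond order at the transition state of the substituted carbon at ketene carbon path, and C1-C8 has covered 32% of the way to its product bond order.

Next come the energies, and you need their convention: the setting, unless another is named: electronic energy, ωB97M-V/def2-TZVP//B3LYP-D3(BJ)/def2-SVP, the gas phase, with a barrier measured from the separated molecules. How high are the two barriers, then? Going from the substituted carbon at ketene carbon path to the substituted carbon at acyl oxygen path lowers the barrier in electronic energy above the separated molecules at ωB97M-V/def2-TZVP//B3LYP-D3(BJ)/def2-SVP in the gas phase by 13.8 kcal/mol, from 27.2 kcal/mol to 13.4 kcal/mol. With both barriers in view, the substituted carbon at acyl oxygen path is favoured over the substituted carbon at ketene carbon path, of the paths computed. A second pair of barrier values comes from the geometry calculation: the barrier in electronic energy above the separated molecules at B3LYP-D3(BJ)/def2-SVP in the gas phase on the substituted carbon at ketene carbon path, 19.7 kcal/mol, is higher than that on the substituted carbon at acyl oxygen path, 7.2 kcal/mol. And what about the two products? Here the calculation has this: the reaction energy in electronic energy between the separate, relaxed molecules of the two sides at ωB97M-V/def2-TZVP//B3LYP-D3(BJ)/def2-SVP in the gas phase on the substituted carbon at acyl oxygen path, -72.9 kcal/mol, is lower than that on the substituted carbon at ketene carbon path, -61.4 kcal/mol.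

Now put the two saddle points side by side, one question at a time. Where does each stand along its path? The transition state is early in both paths. How do the two new bonds of each path compare in their progress? The synchronicity at the transition state of the substituted carbon at ketene carbon path, 0.76, is larger than that at the transition state of the substituted carbon at acyl oxygen path, 0.18. Go back to the pairing with the methoxy-bearing carbon on oxygen, and ask which of its new bonds has moved on: at the transition state of the substituted carbon at acyl oxygen path, C1-C2 is further along than O3-C8. And how much of the whole change in bond order has each path made by its saddle point? The mean share of their change in bond order that the two forming bonds have made at the transition state of the substituted carbon at acyl oxygen path, 15%, is smaller than that at the transition state of the substituted carbon at ketene carbon path, 26%.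

Does this mean share go along with the barrier in this pair?

In this pair the lower barrier in electronic energy above the separated molecules at ωB97M-V/def2-TZVP//B3LYP-D3(BJ)/def2-SVP in the gas phase goes with the smaller mean share of their change in bond order that the two forming bonds have made at the transition state.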